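`c1ccc([C@H:3]([CH:5]=[CH2:2])[O:6][C:1]#[N:4])nc1`

N4-C2 has to form and O6-C3 has to break. The rest of the change runs along the chain between them: C1-O6 rises to a double bond, C3-C5 rises to a double bond, C5-C2 drops to a single bond and N4-C1 drops to a double bond. The whole step, with labels on the reacting atoms, is `c1ccc([C@H:3]([CH:5]=[CH2:2])[O:6][C:1]#[N:4])nc1>>c1ccc(/[CH:3]=[CH:5]/[CH2:2][N:4]=[C:1]=[O:6])nc1`.

Start with the drawing. C3 carries the pyridine ring, the oxygen O6 and the vinyl group, which is made up of C5 and its end carbon C2. O6 carries the cyano group, with C1 next to the oxygen and N4 at the tip. That tip has to reach across to C2, the methylene end of the vinyl group. Nothing leaves and nothing comes in: the atoms of the starting material are the atoms of the product. The cyano group simply moves from one end of the three-carbon chain to the other and ends up as an isocyanate, with C1 between N4 and O6.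

What a synthetic chemist wants to know next is the geometry of the new double bond. C3 keeps the pyridine ring and C5 keeps the chain, and these two groups can end up on opposite sides of that bond or on the same side. The list of changing bonds is the same on both paths, and each path goes by the name of the alkene it delivers. The E-alkene path runs from `[CH2:2]=[CH:5][C@H:3]([O:6][C:1]#[N:4])c1ccccn1` to `[O:6]=[C:1]=[N:4][CH2:2]/[CH:5]=[CH:3]/c1ccccn1`, and the Z-alkene path runs from `[CH2:2]=[CH:5][C@@H:3]([O:6][C:1]#[N:4])c1ccccn1` to `[O:6]=[C:1]=[N:4][CH2:2]/[CH:5]=[CH:3]\c1ccccn1`. The two starting structures as drawn are mirror images at C3, but the hand is arbitrary: either enantiomer can take either path.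

That leaves three open questions. How far have the two bonds come at each transition state? How high is each barrier? Does the alkene geometry show up in the energy of the products?

At each transition state the reacting atoms form a ring of six atoms. Following the E-alkene path to its saddle point, the optimised structure has lengths of 2.67 Å for N4-C2 and 1.99 Å for O6-C3 at the E-alkene transition state. The saddle point of the other path shows lengths of 2.63 Å for N4-C2 and 2.00 Å for O6-C3 at the Z-alkene transition state.

Now for the energy. What follows is electronic energy at ωB97M-V/def2-TZVP on geometries from B3LYP-D3(BJ)/def2-SVP in the gas phase wherever nothing else is named, with each barrier counted from the reactant at its lowest located minimum. Setting the two paths side by side, going from the E-alkene path to the Z-alkene path raises the barrier in electronic energy above the reactant at its lowest located minimum at ωB97M-V/def2-TZVP//B3LYP-D3(BJ)/def2-SVP in the gas phase by 3.3 kcal/mol, from 15.3 kcal/mol to 18.6 kcal/mol. In the calculation, the E-alkene path is favoured over the Z-alkene path, of the paths computed.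

What separates the two saddle points? The forming bond is the place to start. N4-C2 at the Z-alkene transition state, 2.63 Å, is shorter than that bond at the E-alkene transition state, 2.67 Å. Which of the two changing bonds has come further on each path? To read the comparison that follows, note that bond orders are Wiberg bond orders in the IAO basis and charges are IAO charges, at B3LYP-D3(BJ)/def2-SVP. At the E-alkene transition state, N4-C2 is less advanced than O6-C3, and O6-C3 is further along than N4-C2 at the Z-alkene transition state. Next come the breaking bond and the charges on the atoms at its ends and at the forming bond. The two paths are about the same in the O6-C3 distance, the charge on N4, the charge on O6, the charge on C3 and the charge on C2, all at the transition state. Looking along the whole step, the transition state is early in both paths.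

The two products differ only in the geometry of the alkene. Does that difference reach the reaction energy? The reaction energy in electronic energy between the separate, relaxed molecules of the two sides at ωB97M-V/def2-TZVP//B3LYP-D3(BJ)/def2-SVP in the gas phase on the E-alkene path, -29.9 kcal/mol, and that on the Z-alkene path, -29.0 kcal/mol, are about the same.

The geometries come with barriers of their own, and the barrier in electronic energy above the reactant at its lowest located minimum at B3LYP-D3(BJ)/def2-SVP in the gas phase on the Z-alkene path, 11.7 kcal/mol, is higher than that on the E-alkene path, 9.4 kcal/mol.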